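The question is what path the step `C[C:3](C)=[NH:1].O=[CH2:4]>>C[CH:3](C)[NH:1][CH:4]=O` takes, how high its barrier is, and how the changing bonds behave along the way.

C3, the carbon of the double bond to nitrogen, carries two methyl groups. N1 carries one hydrogen and is joined to C3 alone. C4 is the carbon of formaldehyde: it is doubly bonded to oxygen and carries two hydrogens, one of which is H4. In the drawn product, C3 carries the former H4 beside its two methyl groups, N1 is joined to both C3 and C4, and C4 keeps its oxygen and its other hydrogen as a formyl group on N1. Reading the two sides against each other, N1-C4 forms, C3-H4 forms, C4-H4 breaks and C3-N1 drops to a single bond. Two bonds form and one breaks. The reacting atoms N1, C4, H4 and C3 form a ring of four atoms at the transition state.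

From these structures one would expect the two bond-forming events to differ in character. The forecaster reasoned that the lone pair on N1 would meet the electrophilic carbon C4 easily. It expected N1-C4 to shorten ahead of any movement of H4. The forecaster reasoned that this would build up positive charge on N1 and would push electron density toward the oxygen. The forecaster pictured H4 then moving as a hydride from C4 to C3. The forecaster concluded that the path would run in two stages because the new bond to N1 should form well before H4 moved. It expected the transition state to be late, with N1-C4 largely made and H4 in flight. The forecaster thought that C4-H4 would change before C3-H4 since the old bond should loosen as C3 came near. The forecaster argued that a hydrogen transfer through four atoms would suffer from poor orbital overlap, and it expected a high barrier even with a good nucleophile and a good electrophile.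

Those expectations can now be set against the calculation. For all that comes next, energies are given in electronic energy at B3LYP-D3(BJ)/def2-SVP in the gas phase, unless something else is named, and a barrier is counted from the complex of the two partners. By bond order is meant the Wiberg bond order in the IAO basis, by charge the IAO charge.

The path is followed here from the reactant end, watching the lengths and bond orders of N1-C4, C3-H4 and C4-H4. Where do these three bonds stand near the start of the stretch in which they change? 3% into the stretch of the path in which the bonds change, the electronic energy at B3LYP-D3(BJ)/def2-SVP in the gas phase stands at 19.1 kcal/mol above the complex of the two partners; C3-H4 is 2.15 Å long (bond order 0.01), N1-C4 is 2.08 Å long (0.19), C4-H4 is 1.12 Å long (0.89).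

Where does the transition state lie? The transition state comes at 32% of the stretch of the path in which the bonds change. The blind forecast that the transition state would be late does not hold: judged by how far the bond changes have come, the transition state is early.

How high is this saddle point? Passing it costs a 46.0 kcal/mol barrier in electronic energy above the complex of the two partners at B3LYP-D3(BJ)/def2-SVP in the gas phase. Beside it stands a 47.8 kcal/mol barrier in electronic energy above the complex of the two partners at ωB97M-V/def2-TZVP//B3LYP-D3(BJ)/def2-SVP in the gas phase. On the height, the blind forecast of 35.0 kcal/mol for the barrier in electronic energy above the complex of the two partners at B3LYP-D3(BJ)/def2-SVP in the gas phase came out 11.0 kcal/mol too low.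

Do the bonds change together or one after the other? Each bond can be timed by the place on the path at which it passes the middle of its change. N1-C4 is half changed at 32% of the stretch of the path in which the bonds change, C4-H4 is half changed at 36% of that stretch, and C3-H4 is half changed at 39% of that stretch. At the transition state, N1-C4 is further along than C3-H4 at the transition state. The blind forecast that the path would run in two stages does not hold: the path runs in one stage. For the two bonds at H4, the forecast that C4-H4 would change before C3-H4 along the path stays open: the calculation does not settle it.

It remains to look at the atoms close to the far end of the stretch, where the same three bonds can be read once more. 98% into the stretch of the path in which the bonds change, the electronic energy at B3LYP-D3(BJ)/def2-SVP in the gas phase stands at 15.3 kcal/mol below the complex of the two partners; C3-H4 is 1.11 Å long (bond order 0.92), N1-C4 is 1.41 Å long (1.07), C4-H4 is 2.16 Å long (0.01). The point at 98% of that stretch is not the path's end: its energy stands 20.1 kcal/mol above the minimum at the product end of the path. The step as a whole has a reaction energy of -35.4 kcal/mol in electronic energy between the minima at the two ends of the path at B3LYP-D3(BJ)/def2-SVP in the gas phase.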